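`FC(F)[C:2]#[N+:1][S-:3].CC(=O)O[C:4]1=[CH:7]CCC1>>CC(=O)O[C@@:4]12CCC[C@@H:7]1[S:3][N:1]=[C:2]2C(F)F`

`C[C:2]#[N+:1][S-:3].CC(=O)O[C:4]1=[CH:7]CCC1>>CC(=O)O[C@@:4]12CCC[C@@H:7]1[S:3][N:1]=[C:2]2C`

As drawn, from left to right, either reaction is a 1,3-dipolar cycloaddition of a nitrile sulfide to an alkene.

The single change between the two structures is the group on C2: the difluoromethyl member carries a difluoromethyl group there, the methyl member a methyl group. In both members C2 is the carbon of a nitrile sulfide, joined by a triple bond to N1, which bears a formal positive charge and is bonded in turn to S3, which bears a formal negative charge. The partner is the same molecule in both members: a cyclopentene ring whose double bond runs between C4 and C7, with an acetoxy group on C4 and a hydrogen on C7. Two bonds form, C2-C4 and S3-C7, and none is drawn as breaking. The C4-C7 bond drops to a single bond, and C2-N1 is drawn as a double bond in the products. The varied group stands directly on a reacting atom: C2 is one end of the new bond C2-C4. Each product is a bicycle, in which a new five-membered ring of S3, N1, C2, C4 and C7 is fused to the carbocycle along C4-C7. In it, C4 is a quaternary centre holding the acetoxy group, and C7 holds its hydrogen and S3.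

Every barrier below is an electronic energy in the gas phase; either member's barrier starts from the separated molecules; two barriers that lie 1.0 kcal/mol or less apart count as too close to call; the energies at both levels rest on the geometries optimised at B3LYP-D3(BJ)/def2-SVP.

The barriers at M06-2X/def2-TZVP are 9.2 kcal/mol for the difluoromethyl member and 13.8 kcal/mol for the methyl member: the difluoromethyl member has the lower barrier, by 4.6 kcal/mol.

For the difluoromethyl member the barrier at ωB97M-V/def2-TZVP is 7.3 kcal/mol, for the methyl member it is 11.9 kcal/mol; the gap is 4.6 kcal/mol, and the lower barrier is the difluoromethyl member's.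

The difluoromethyl member's barrier moves by -1.9 kcal/mol from M06-2X/def2-TZVP to ωB97M-V/def2-TZVP, the methyl member's by -1.9 kcal/mol; the gap, the methyl member's barrier less the difluoromethyl member's, stays at +4.6 kcal/mol: unchanged to the tenth.

Among 1,039 counted pairs that 586 reactions of the class form, the median size of a barrier's move is 1.3 kcal/mol, that of a gap's move 0.3 kcal/mol; 0.5 kcal/mol or less is the move of eight gaps in ten; among the 696 pairs with a called gap at M06-2X/def2-TZVP the order is the same at ωB97M-V/def2-TZVP for 641, the other way round for none and too close to call for 55; this pair is one of those counted.

With a further pair of the class in view, the estimate of the gap at ωB97M-V/def2-TZVP is the gap at M06-2X/def2-TZVP, to within 0.5 kcal/mol in eight cases of ten; the barriers themselves move at least twice as far: 1.3 kcal/mol in the median against 0.3 kcal/mol; these numbers leave aside how near either level comes to the truth.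

The gap of this pair moves by 0.0 kcal/mol, which lies within the 0.5 kcal/mol that covers eight cases of ten; and the order stands: the lower barrier is the difluoromethyl member's at M06-2X/def2-TZVP and at ωB97M-V/def2-TZVP.

How often such an estimate holds was counted on some computed cases of the class; for further cases it may hold less often.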